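Begin at the reactant end of the path, before any bond has started to change. You have two molecules in front of you, and here is the reaction as drawn: `COC(=O)C[N:9]=[N+:1]=[N-:3].c1cc([C:5]#[CH:4])co1>>COC(=O)C[n:9]1[n:1][n:3][cH:4][c:5]1-c1ccoc1`. As drawn, from left to right, this step is a 1,3-dipolar cycloaddition of an azide to an alkyne. Take the molecule on the left of the arrow. An ester group carries a methylene carbon, and that carbon holds a chain of three nitrogens. N9 is the nitrogen bonded to the methylene carbon, N1 stands in the middle with a formal positive charge, and N3 sits at the end with a formal negative charge. Now the molecule on the right. It has a five-membered ring with one oxygen in it. That ring is bonded to C5, and C5 is joined by a triple bond to C4, which carries a hydrogen.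

On the right of the arrow you find one molecule, with a new five-membered ring of three nitrogens and two carbons. To get there, two bonds form: N9-C5 and N3-C4. In the new ring, N9 keeps the ester arm through its methylene carbon and C5 keeps the oxygen ring. Two things are open for you now: how high the path climbs, and where on it the transition state lies.

A word on convention: what follows is electronic energy at B3LYP-D3(BJ)/def2-SVP in the gas phase, with each barrier counted from the complex of the two partners, wherever nothing else is named. And by bond order is meant the Wiberg bond order in the IAO basis.

Take the pairs N9 with C5 and N3 with C4. 4% of the way along the stretch of the path in which the bonds change, the electronic energy at B3LYP-D3(BJ)/def2-SVP in the gas phase lies 14.0 kcal/mol above the complex of the two partners; N9-C5 measures 2.47 Å (bond order 0.07), N3-C4 measures 2.43 Å (0.09).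

Where does the transition state lie? The transition state is reached at 29% of the stretch of the path in which the bonds change. How high is that point? The calculation gives a 20.5 kcal/mol barrier in electronic energy above the complex of the two partners at B3LYP-D3(BJ)/def2-SVP in the gas phase. Beside it stands a 24.1 kcal/mol barrier in electronic energy above the complex of the two partners at ωB97M-V/def2-TZVP//B3LYP-D3(BJ)/def2-SVP in the gas phase. How far have the bond changes come there? Judged by how far the bond changes have come at the transition state, 22% on average (under 40% early, over 60% late), the transition state is early; the per cent of the stretch says where it lies on the way, which is another measure. The path runs in one stage.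

Now look again at N9-C5 and N3-C4. 49% of the way along the stretch of the path in which the bonds change, the electronic energy at B3LYP-D3(BJ)/def2-SVP in the gas phase lies 12.6 kcal/mol above the complex of the two partners; N9-C5 measures 2.03 Å (bond order 0.51), N3-C4 measures 1.86 Å (0.67).

The path goes on beyond the point at 49% of that stretch: the energy there is still 80.2 kcal/mol above the minimum at the product end of the path. For the whole step you have a -67.6 kcal/mol reaction energy in electronic energy between the minima at the two ends of the path at B3LYP-D3(BJ)/def2-SVP in the gas phase.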